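In `O[C@@H]1[C@H]2[C@@H]1[CH2:5][O:3]2>>[H][H].O[C@@H]1[C@H]2[C@@H]1[C-:5]=[O+:3]2`, H5a-H5b forms, C5-H5a and C5-H5b break, and C5-O3 rises to a double bond. The steps classed with this one are steps that start from one molecule, taken from two public data sets and computed anew; they share one pattern of bonds with it: a hydrogen-hydrogen bond forms, two carbon-hydrogen bonds break and a carbon-oxygen single bond becomes a double bond. The class takes in which changing bonds share an atom and leaves out all else in a structure; in size the members go up to 8 non-hydrogen atoms.

The starting material, `O[C@H]1[C@H]2[CH2:5][O:3][C@@H]12`, is one bicyclic molecule with five ring atoms: four carbons and O3. A three-membered carbon ring carries a hydroxyl group on the carbon that belongs to that ring alone. Its other two carbons are shared with a four-membered ring, which C5 and O3 complete. C5 is a methylene carbon: it bears H5a and H5b, and its other two bonds go to O3 and to one of the shared carbons. O3 is an ether oxygen, bonded to C5 and to the other shared carbon. One product is molecular hydrogen, `[H][H]`. At the saddle point C5, H5a and H5b form a three-membered ring, and O3 lies outside it. In the other product, `O[C@H]1[C@H]2[C-:5]=[O+:3][C@@H]12`, C5 bears no hydrogen, and the drawing gives C5 a formal negative charge and O3 a formal positive one.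

One level throughout, B3LYP-D3(BJ)/def2-SVP, gas phase, geometries and harmonic frequencies included; in this class one molecule passes through the saddle point; each barrier is taken from the minimum at the reactant end of the path. At absolute zero the vibrations still hold energy, the zero-point energy; its change up to the saddle point corrects the electronic barrier. For this step the calculation gives 86.2 kcal/mol in electronic energy and 78.5 kcal/mol with zero-point energy: its correction is -7.7 kcal/mol. Four in five of 64 counted steps of the class show a correction from -7.0 kcal/mol to -6.3 kcal/mol, median -6.6 kcal/mol; this step's correction lies under that range. On a further step of the class take 6.6 kcal/mol off the electronic barrier and keep a margin of 0.4 kcal/mol: that held in at least four of five counted steps. Here: 86.2 kcal/mol less 6.6 kcal/mol leaves 79.6 kcal/mol, against 78.5 kcal/mol computed: 1.1 kcal/mol apart, outside the margin.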